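In `O=S(=O)(c1ccccc1)[CH:9]=[N+:7]=[N-:2].N#CC[C:1]#[CH:6]>>N#CC[C:1]1=[CH:6][C@@H:9](S(=O)(=O)c2ccccc2)[N:7]=[N:2]1`, two bonds have to be made, C9-C6 and N2-C1, and none has to be broken. The step drawn here, read from left to right, is a 1,3-dipolar cycloaddition of a diazo compound to an alkyne. The diazo compound `O=S(=O)(c1ccccc1)[CH:9]=[N+:7]=[N-:2]` has its carbon, C9, bonded to one hydrogen and to a sulfonyl group whose sulfur also bears two oxygens and a phenyl ring. C9 is doubly bonded to N7, and N7 is doubly bonded to the terminal nitrogen N2; N7 carries the formal positive charge and N2 the formal negative charge. The alkyne `N#CC[C:1]#[CH:6]` is terminal: C6 bears a hydrogen, and C1 bears a methylene group that leads on to a cyano group. The new bonds pair the atoms in one particular way: the sulfonyl-bearing C9 joins the hydrogen-bearing C6, and N2 joins C1, the alkyne carbon with the methylene group. In the product `N#CC[C:1]1=[CH:6][C@@H:9](S(=O)(=O)c2ccccc2)[N:7]=[N:2]1`, C1, C6, C9, N7 and N2 make up a five-membered ring. C9-N7 drops to a single bond, and C6-C1 drops to a double bond. The product drawing carries no formal charge on N7 or N2. C9 has four different neighbours in the product, namely hydrogen, sulfur, C6 and N7, and the drawing gives it one configuration. All barriers rest on electronic energies from B3LYP-D3(BJ)/def2-SVP; a barrier is counted from the separated molecules; every structure stays as optimised in the gas phase; a solvent model changes the energy alone. The barrier of this step is 12.2 kcal/mol in a conductor-like polarizable continuum model of acetonitrile, 10.6 kcal/mol in the SMD (solvation model based on density) continuum model of acetonitrile: the change of model shifts the barrier by -1.6 kcal/mol. Looking at all 520 counted steps of this class, eight of ten shifts lie from -1.3 kcal/mol to -0.2 kcal/mol, around a median of -0.8 kcal/mol; this step is one of the counted; it lies below that span. As for a further step of this class, the class's rule gives that step's barrier in the SMD model of acetonitrile as the one in the conductor-like model of acetonitrile less 0.8 kcal/mol, in most cases within 0.6 kcal/mol, the farthest that the span runs from its median; the margin is as wide as the shift scatters in the class and says nothing of a model's accuracy; with 0.6 kcal/mol of margin on 0.8 kcal/mol, eight cases of ten share the sign of the shift, while its size runs from -1.3 kcal/mol to -0.2 kcal/mol. On the present step 12.2 kcal/mol less 0.8 kcal/mol comes out at 11.4 kcal/mol; the calculation in the SMD model of acetonitrile gives 10.6 kcal/mol; the gap, 0.8 kcal/mol, lies outside the margin; the barrier in the conductor-like model of acetonitrile, left as it is, lies 1.6 kcal/mol from the value computed in the SMD model of acetonitrile.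

How often such an estimate holds was counted on some computed cases of the class; for further cases it may hold less often.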